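Let us put the two partners on the board and read them as drawn. One is a bare bromide ion, `[Br-:4]`, carrying a formal negative charge and nothing else. The other is `FC(F)(F)[CH2:3][Br:5]`: a methylene carbon, C3, that holds two hydrogens, the bromine Br5 and, as its only carbon neighbour, a trifluoromethyl group. So the reacting carbon has three fluorines one atom away and a bromine directly on it.

What must happen is plain from the drawing, `[Br-:4].FC(F)(F)[CH2:3][Br:5]>>FC(F)(F)[CH2:3][Br:4].[Br-:5]`. The bond Br4-C3 forms. The bond C3-Br5 breaks. The product `FC(F)(F)[CH2:3][Br:4]` has the same connectivity as the starting bromide, and the ion that leaves, `[Br-:5]`, is again a bromide; only the labels tell the two sides apart.

That leaves us with questions. Does the path pass through an intermediate or run in a single sweep? Where on it does the transition state lie? How do the two carbon-bromine contacts stand against each other as we walk along? And how high is the top?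

Before we walk, two conventions. For everything that concerns bonding, bond orders are Wiberg bond orders in the IAO basis and charges are IAO charges. For the heights, energies are given in electronic energy at B3LYP-D3(BJ)/ma-def2-SVP (with p functions on hydrogen) in a conductor-like polarizable continuum model of acetonitrile, unless something else is named, and a barrier is counted from the complex of the two partners; the geometries were optimised in that medium too.

On the shape of the path, the path runs in one stage.

Now we walk from the reactant end. At our opening stop we look at C3 and its two bromines, one bonded and one arriving, and we ask how long each contact is and what order it carries. The calculation finds that 25% into the stretch of the path in which the bonds change, the electronic energy at B3LYP-D3(BJ)/ma-def2-SVP (with p functions on hydrogen) in a conductor-like polarizable continuum model of acetonitrile stands at 20.5 kcal/mol above the complex of the two partners; Br4-C3 is 2.79 Å long (bond order 0.18), C3-Br5 is 2.28 Å long (0.77).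

Next we want the place of the saddle point on this same scale. Here the transition state comes at 49% of the stretch of the path in which the bonds change, and judged by how far the bond changes have come, the transition state is central.

How do the two bonds pace themselves? For the incoming bromine, Br4-C3 reaches half of its change at 53% of the stretch of the path in which the bonds change. For the departing one, C3-Br5 reaches half of its change at 46% of that stretch.

We move on toward the product end and look at the same three atoms again, now asking what remains between C3 and Br5 and what Br4 holds. In the computed path, 77% into the stretch of the path in which the bonds change, the electronic energy at B3LYP-D3(BJ)/ma-def2-SVP (with p functions on hydrogen) in a conductor-like polarizable continuum model of acetonitrile stands at 18.9 kcal/mol above the complex of the two partners; Br4-C3 is 2.25 Å long (bond order 0.79), C3-Br5 is 2.82 Å long (0.16).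

What is left is the height of the top itself. The path's own level yields a 25.0 kcal/mol barrier in electronic energy above the complex of the two partners at B3LYP-D3(BJ)/ma-def2-SVP (with p functions on hydrogen) in a conductor-like polarizable continuum model of acetonitrile. On the same geometries, the second functional comes out with a 31.0 kcal/mol barrier in electronic energy above the complex of the two partners at ωB97M-V/def2-TZVP//B3LYP-D3(BJ)/ma-def2-SVP (with p functions on hydrogen) in a conductor-like polarizable continuum model of acetonitrile.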